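What could anyone see before a single calculation? The structures: `CC1=C[C@H]2OC(=O)[C:2](=[CH2:6])[C@H]2[C@@H]([C@]1([C@@H](C)CCCOC(=O)C)Cl)OC(C)=O.C[N:1](C)[CH2:8]>>[C@H](C)(CCCOC(C)=O)[C@@]1(Cl)C(=C[C@@H]2[C@H]([C@@H]1OC(C)=O)[C:2]([CH2:6][CH2:8][N:1](C)C)C(O2)=O)C`. The forecaster had this drawing and the bonds that change, and it had no energy and no distance. As drawn, the step is an addition of a carbon radical at the methylene carbon of an alkene that bears a carbonyl group. The drawing shows C6 as the methylene carbon on C2, and C2 as a member of a five-membered lactone ring. C8 carries the unpaired electron and is bonded to N1, which bears two methyl groups. One bond forms, C6-C8, and C6-C2 falls to a single bond. In the product the unpaired electron stands on C2.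

What can be argued from that alone? The forecaster expected a strongly exothermic step, with a tertiary radical on C2 beside the lactone carbonyl. It reasoned that the nitrogen lone pair made the incoming radical strongly nucleophilic. It reasoned that conjugation with the ester group made the alkene electron-poor. That polar match should let some charge flow to the acceptor and lower the barrier. The forecaster judged that this effect and the driving force would outweigh the cost of the radical's stabilisation by nitrogen. It expected an early transition state with a long forming bond. The forecaster reasoned that the entropy cost of bringing the partners together was mostly paid in the reference state. Tightening their contact should add some free energy, and giving up contact with the carbonyl group should add a further share.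

Each of these claims needs a number. Heights need a convention: counting starts at the complex of both partners, in gas-phase free energy (low modes treated after Grimme, at 298 K and 1 atm). A neural network potential named OrbMol v2 gave the energies and coordinates.

How high is the step, then? The computation gives a 2.0 kcal/mol barrier. The blind forecast of 5.0 kcal/mol for the barrier lies 3.0 kcal/mol over the calculated value. The barrier starts from a single conformer and arrangement of the partners, and a lower one is not ruled out.

What separates the two sides of the step? Next comes a reaction energy of -18.4 kcal/mol, from one end of the path to the other.

What has to be known about the bonds themselves? For the alkene bond, the optimised structures show a C6-C2 length of 1.33 Å in the path's first minimum, a C6-C2 distance of 1.35 Å in the transition structure and a C6-C2 distance of 1.47 Å in the path's last minimum. The bond from N1 to C8 needs the same check, and the three structures give N1-C8 of length 1.37 Å at the path's start, an N1-C8 distance of 1.36 Å at the saddle and an N1-C8 distance of 1.45 Å at the path's end.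

That leaves the one bond that forms. How far apart do its two carbons stand? The calculation shows C6-C8 at 1.55 Å at the product end and a C6-C8 distance of 2.47 Å at the saddle. The forecast of 2.40 Å for C6-C8 is 0.07 Å shorter than the calculated value. The potential approximates ωB97M-V with def2-TZVPD.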